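`C[C:4]#[N+:6][N-:5][C:8](c1cccc(C#N)c1)=[C:7](C)[CH3:2]`

Notes on this one, starting at the reactant end, with H2 on C2 and C4 carrying no hydrogen. The step as drawn: `C[C:4]#[N+:6][N-:5][C:8](c1cccc(C#N)c1)=[C:7](C)[CH3:2]>>C/[CH:4]=[N:6]/[N:5]=[C:8](/c1cccc(C#N)c1)[C:7](C)=[CH2:2]`. As drawn, from left to right, this step is a [1,6] shift of hydrogen from a methyl group, cis to the dipole on the far carbon of the vinyl group, to the nitrile carbon of an N-vinyl nitrile imine, giving an azine. This shift is one of two rival steps of this nitrile imine, and this calculation does not show it to beat the other, ring closure to a 4H-pyrazole.

Reading the left side label by label. C4 is the nitrile carbon: it carries a methyl group and is triple-bonded to N6, which has the formal plus charge. N6 is joined to N5, which has the formal minus charge. N5 is joined to C8. C8 carries a benzene ring with a cyano group in the meta position, and it is double-bonded to C7. C7 carries two methyl groups, and one of them is C2, the carbon that holds H2.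

Counting along the chain from C2 gives C7, C8, N5, N6 and C4, so H2 has to pass between the two ends of a six-atom chain. Two bonds are drawn as forming or breaking: H2-C4 forms and H2-C2 breaks.

The rest of the drawing changes as well. C2-C7 rises to a double bond, C8-N5 rises to a double bond, and C7-C8 drops to a single bond. N6-C4 is triple on the left and double on the right. On the right side C4 carries the former H2 and its methyl group, C2 is a methylene end on C7, the benzene ring is still on C8, and the formal charges are gone.

Conventions, for my later self. The setting, unless another is named: electronic energy, B3LYP-D3(BJ)/def2-SVP, the gas phase, with a barrier measured from the minimum at the reactant end of the path. The charges are IAO charges and the bond orders are of Wiberg's kind, in the IAO basis.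

The atoms to watch are H2, C2 and C4. Once 5% of the stretch of the path in which the bonds change lies behind, the electronic energy at B3LYP-D3(BJ)/def2-SVP in the gas phase has come to 8.8 kcal/mol above the minimum at the reactant end of the path; H2-C4 measures 1.96 Å (bond order 0.06), H2-C2 measures 1.11 Å (0.89).

Where does the transition state lie? The transition state lies at 50% of the stretch of the path in which the bonds change.

How high does it stand? The climb comes out as an 18.0 kcal/mol barrier at B3LYP-D3(BJ)/def2-SVP in the gas phase, in electronic energy, above the minimum at the reactant end of the path. Beside it stands a 21.5 kcal/mol barrier at ωB97M-V/def2-TZVP//B3LYP-D3(BJ)/def2-SVP in the gas phase, in electronic energy, above the minimum at the reactant end of the path.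

How much of their change have H2-C2 and H2-C4 made at the transition state? The two forming and breaking bonds have made 44% of their change in bond order at the transition state, on average: by that measure (under 40% early, over 60% late) it is central; where it lies on the way, in per cent of the stretch, is another measure. The path has a single stage.

Once more to H2-C4 and H2-C2. Once 97% of the stretch of the path in which the bonds change lies behind, the electronic energy at B3LYP-D3(BJ)/def2-SVP in the gas phase has come to 1.3 kcal/mol above the minimum at the reactant end of the path; H2-C4 measures 1.10 Å (bond order 0.87), H2-C2 measures 2.01 Å (0.04).

At 97% of that stretch the path is not yet at its end: the energy there lies 26.3 kcal/mol above the minimum at the product end of the path. The calculation gives a -25.0 kcal/mol reaction energy at B3LYP-D3(BJ)/def2-SVP in the gas phase, in electronic energy, between the minima at the two ends of the path.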